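The forecaster could see the two structures, the bonds that change, the level and the medium; it could see no computed energy, length, bond order or charge. The reaction as drawn is `C/[CH:2]=[N:4]\[CH3:6].C/[N:8]=[CH:3]/C>>C[NH:8][CH:3](C)[CH:2](C)[N:4]=[CH2:6]`. Partner A is `C/[CH:3]=[N:8]/C`, which bears C3 and N8, and partner B is `C/[CH:2]=[N:4]\[CH3:6]`, which bears C2, N4, C6 and H6. C2 and C3 each bear a methyl group, N8 bears a methyl group, and C6 is the carbon of the methyl group on N4. Six atoms, C3, N8, H6, C6, N4 and C2, close the ring of the transition state. C3-C2 forms and N8-H6 forms, while C6-H6 breaks. C3-N8 drops to a single bond, C2-N4 drops to a single bond, and C6-N4 rises to a double bond. Hydrogen H6 passes from C6 to N8, and the new carbon-carbon bond joins the imine carbons of the two molecules. In the product, N8 bears the former H6, and C6 is a methylene end on N4.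

The forecaster pictured an ene-type transfer, with partner B as the ene unit and the C3-N8 double bond of partner A as the enophile. The forecaster judged that nothing would strongly polarise either partner, since the enophile carries only methyl groups. The departing hydrogen should leave a methyl carbon that would gain little stabilisation as the new imine carbon. The lone pair on N8 should make that atom a good acceptor for H6, and the forecaster thought the methyl groups on C2 and C3 would add slight electron richness. The carbon-hydrogen bond would have to stretch well before the new sigma bonds paid back any energy, and the forecaster inferred a barrier estimate from those features. The overall change should release a moderate amount of energy, since a carbon-carbon sigma bond and a nitrogen-hydrogen bond would replace a carbon-hydrogen bond and a pi bond. The forecaster concluded that the transition state should be central. It guessed one length for C6-H6 and one for N8-H6, with H6 expected near the midpoint of its transfer.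

The calculation locates a transition state with a single imaginary frequency of 1117i cm-1. Along the path the bonds change in one stage. How high that point lies comes next. What follows is electronic energy at ωB97M-V/def2-TZVP on geometries from B3LYP-D3(BJ)/def2-SVP in the gas phase wherever nothing else is named, with each barrier counted from the complex of the two partners. With the saddle point and the minima on both sides kept as optimised at B3LYP-D3(BJ)/def2-SVP, the barrier in electronic energy above the complex of the two partners in the gas phase comes to 31.3 kcal/mol at B3LYP-D3(BJ)/def2-SVP, 35.8 kcal/mol at M06-2X/def2-TZVP and 38.3 kcal/mol at ωB97M-V/def2-TZVP. The blind forecast of 35.0 kcal/mol for the barrier in electronic energy above the complex of the two partners at ωB97M-V/def2-TZVP//B3LYP-D3(BJ)/def2-SVP in the gas phase was 3.3 kcal/mol too low. The step as a whole comes with a -9.1 kcal/mol reaction energy in electronic energy between the minima at the two ends of the path at ωB97M-V/def2-TZVP//B3LYP-D3(BJ)/def2-SVP in the gas phase. Each partner pays a price in distortion on the way to the transition state. The electronic distortion energy of partner A at B3LYP-D3(BJ)/def2-SVP in the gas phase, 6.6 kcal/mol, is smaller than that of partner B, 40.5 kcal/mol. Set against those costs stands an electronic interaction energy of -22.3 kcal/mol between the two distorted partners at the transition state at B3LYP-D3(BJ)/def2-SVP in the gas phase.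

The geometry of the ring comes next, beginning with the carbon-carbon contact. The forming bond shows C3-C2 at 2.40 Å at the transition state, against C3-C2 at 1.57 Å at the product end of the path. Hydrogen H6 is the atom in transit. The new bond to nitrogen shows N8-H6 at 1.22 Å at the transition state, against N8-H6 at 1.02 Å at the product end of the path. The blind forecast of 1.36 Å for N8-H6 at the transition state was 0.14 Å too long. On the other side of the hydrogen, the calculation has C6-H6 at 1.11 Å at the reactant end of the path, then C6-H6 at 1.49 Å at the transition state. The forecast of 1.33 Å for C6-H6 was 0.16 Å too short.

Bond orders and charges take the same questions further. Charges are IAO charges and bond orders are Wiberg bond orders in the IAO basis, at B3LYP-D3(BJ)/def2-SVP. The three bonds of the transfer show C3-C2 with a bond order of 0.26 at the transition state, N8-H6 with a bond order of 0.54 and C6-H6 with a bond order of 0.36. The three bonds between carbon and nitrogen in the ring show C3-N8 with a bond order of 1.51, C6-N4 with a bond order of 1.34 and C2-N4 with a bond order of 1.58. Between the molecules, partner A has given up 0.05 e of charge at the transition state, and partner B has taken up 0.05 e of charge at the transition state. On the hydrogen in transit the calculation has a charge of 0.15 e on H6 at the reactant end of the path, then a charge of 0.21 e on H6 at the transition state. The imaginary mode can be split by bond. C3-C2 makes up 1% of the stretching of the three forming and breaking bonds in the imaginary mode, N8-H6 makes up 43% of the stretching of the three forming and breaking bonds in the imaginary mode, and C6-H6 makes up 56% of the stretching of the three forming and breaking bonds in the imaginary mode.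

How far each bond has come is the final question. C3-C2 has covered 28% of the way to its product bond order at the transition state, N8-H6 has covered 58% of the way to its product bond order, and C6-H6 has covered 62% of the way to its product bond order. Bond by bond, N8-H6 is further along than C3-C2 at the transition state, and at the transition state, C3-C2 is less advanced than C6-H6. C6-H6 and N8-H6 are about equally far along at the transition state. On average the three forming and breaking bonds stand at 49% of their change in bond order at the transition state, and the structure has a synchronicity of 0.78 at the transition state. The blind forecast that the transition state would be central holds: the transition state is central.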